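The bonds to settle in `CC(C)C[C@:6]1([N+:5](=[O:3])[O-:2])CCC[CH2:8]1>>CC(C)C[C:6]1=[CH:8]CCC1.[N:5](=[O:3])[OH:2]` are H8-O2, H8-C8 and C6-N5. H8-O2 forms, H8-C8 breaks and C6-N5 breaks. C6 is a carbon of the five-membered ring and carries the nitro group and the isobutyl chain. C8 is its neighbour in the ring and gives up H8 to O2, an oxygen of the nitro group. C8-C6 rises to a double bond. As drawn, from left to right, this step is a five-centre loss of nitrous acid from a nitroalkane.

How high is the barrier of this step, and is that height a single number? Which kind of energy does it carry, and from which point is it counted?

Start with the plain convention. Energies are given in electronic energy at ωB97M-V/def2-TZVP//B3LYP-D3(BJ)/def2-SVP in the gas phase and a barrier is counted from the reactant at its lowest located minimum, unless something else is named. The saddle point of this step stands at a 42.6 kcal/mol barrier in electronic energy above the reactant at its lowest located minimum at ωB97M-V/def2-TZVP//B3LYP-D3(BJ)/def2-SVP in the gas phase.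

What happens to that figure once the vibrations of the molecule enter? Zero-point energy is the energy of vibration that every molecule retains at absolute zero. With that term included, the calculation arrives at a 37.2 kcal/mol barrier in electronic energy with zero-point energy above the reactant at its lowest located minimum at ωB97M-V/def2-TZVP//B3LYP-D3(BJ)/def2-SVP in the gas phase. At B3LYP-D3(BJ)/def2-SVP in the gas phase, electronic energy with zero-point energy in place of electronic energy lowers the barrier, counted from the reactant at its lowest located minimum, by 5.4 kcal/mol.

And the enthalpy? Here the climb comes out as a 37.6 kcal/mol barrier in enthalpy above the reactant at its lowest located minimum at ωB97M-V/def2-TZVP//B3LYP-D3(BJ)/def2-SVP in the gas phase. At B3LYP-D3(BJ)/def2-SVP in the gas phase, enthalpy in place of electronic energy lowers the barrier, counted from the reactant at its lowest located minimum, by 5.0 kcal/mol.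

What does free energy make of the same saddle point? The next figure is a 36.5 kcal/mol barrier in free energy (harmonic, 1 atm) above the reactant at its lowest located minimum at ωB97M-V/def2-TZVP//B3LYP-D3(BJ)/def2-SVP in the gas phase. At B3LYP-D3(BJ)/def2-SVP in the gas phase, free energy (harmonic, 1 atm) in place of electronic energy lowers the barrier, counted from the reactant at its lowest located minimum, by 6.1 kcal/mol.

Does the treatment of the low modes alter the free energy? The Grimme treatment yields a 36.7 kcal/mol barrier in free energy (low modes after Grimme, 1 atm) above the reactant at its lowest located minimum at ωB97M-V/def2-TZVP//B3LYP-D3(BJ)/def2-SVP in the gas phase. At B3LYP-D3(BJ)/def2-SVP in the gas phase, free energy (low modes after Grimme, 1 atm) in place of electronic energy lowers the barrier, counted from the reactant at its lowest located minimum, by 5.9 kcal/mol.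

What remains is the standard state. The harmonic treatment now yields a 36.5 kcal/mol barrier in free energy (harmonic, 1 M) above the reactant at its lowest located minimum at ωB97M-V/def2-TZVP//B3LYP-D3(BJ)/def2-SVP in the gas phase. At B3LYP-D3(BJ)/def2-SVP in the gas phase, free energy (harmonic, 1 M) in place of electronic energy lowers the barrier, counted from the reactant at its lowest located minimum, by 6.1 kcal/mol. The Grimme treatment yields a 36.7 kcal/mol barrier in free energy (low modes after Grimme, 1 M) above the reactant at its lowest located minimum at ωB97M-V/def2-TZVP//B3LYP-D3(BJ)/def2-SVP in the gas phase. At B3LYP-D3(BJ)/def2-SVP in the gas phase, free energy (low modes after Grimme, 1 M) in place of electronic energy lowers the barrier, counted from the reactant at its lowest located minimum, by 5.9 kcal/mol.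

From where does the count begin? Every figure so far takes the zero that the convention names. A second starting point lies on the path itself, and from it the calculation counts a 39.8 kcal/mol barrier in electronic energy above the minimum at the reactant end of the path at ωB97M-V/def2-TZVP//B3LYP-D3(BJ)/def2-SVP in the gas phase.

Where does the step lead, once the saddle point is crossed? The step has a reaction energy that comes to 10.1 kcal/mol in electronic energy between the minima at the two ends of the path at ωB97M-V/def2-TZVP//B3LYP-D3(BJ)/def2-SVP in the gas phase. It also has a reaction energy that comes to 13.1 kcal/mol in electronic energy between the minima at the two ends of the path at B3LYP-D3(BJ)/def2-SVP in the gas phase.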